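`C[C:5](=O)[CH2:3]/[N:4]=[C:8](\C)O`

The ring in which the bonds change holds four atoms at the saddle point, C3, N4, C8 and C5, labelled as in the reaction `C[C:5](=O)[CH2:3]/[N:4]=[C:8](\C)O>>C[C:5](=O)[C:8](C)(O)[N:4]=[CH2:3]`. The steps of one class all share one pattern of changing bonds between the same elements; in this step a carbon-carbon bond forms, a carbon-carbon bond breaks, a carbon-nitrogen single bond becomes a double bond and a carbon-nitrogen double bond becomes a single bond; the members are steps that start from one molecule, taken from two public data sets and computed anew. Membership goes by the changing bonds and by which of them share an atom, not by what else the molecule bears; the largest member has 10 non-hydrogen atoms. The reactant is an open chain with a ketone at one end: C5 bears a methyl group, the carbonyl oxygen and a single bond to C3. C3 is a methylene carbon with two hydrogens, joined by a single bond to N4. N4 bears no hydrogen and is joined by a double bond to C8. At the other end of the chain, C8 bears a methyl group and a hydroxyl group. In the step, the C3-C5 bond breaks and the C8-C5 bond forms, which places the acetyl group, C5 with its methyl group and oxygen, on C8. C3-N4 rises to a double bond, and C8-N4 drops to a single bond. In the product, C8 is a saturated carbon bearing the methyl group, the hydroxyl group, N4 and C5, and C3 with its two hydrogens is a methylene end on N4. One level throughout, B3LYP-D3(BJ)/def2-SVP, gas phase, geometries and harmonic frequencies included; in this class one molecule passes through the saddle point; each barrier is taken from the minimum at the reactant end of the path. Zero-point energy is what a molecule's vibrations keep at absolute zero; a barrier takes in its change from starting point to saddle point. A correction of -2.3 kcal/mol leads from this step's barrier of 77.4 kcal/mol in electronic energy to 75.1 kcal/mol with zero-point energy. 139 steps of the class are counted: their median correction is -2.6 kcal/mol, and four of five run from -3.7 kcal/mol to -1.7 kcal/mol; this step's correction lies inside that range. For a further step of the class: its electronic barrier less 2.6 kcal/mol, margin 1.1 kcal/mol: enough in at least four of five counted steps. Tried on this step: 77.4 kcal/mol with 2.6 kcal/mol taken off comes to 74.8 kcal/mol; the calculation gives 75.1 kcal/mol: 0.3 kcal/mol off, inside the margin.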